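`C/[N:7]=[C:4](\c1ccc(-c2ccoc2)cc1)[N:3]=[N+:8]=[N-:6]`

Question: how high is the barrier of the step below, and from what point and in which kind of energy is it counted?

C4 carries a phenyl ring with a furan ring at its para position. N7 is double-bonded to C4 and carries a methyl group. N3 also sits on C4 and starts the azide chain that runs through N8 to N6. The step as drawn is `C/[N:7]=[C:4](\c1ccc(-c2ccoc2)cc1)[N:3]=[N+:8]=[N-:6]>>C[n:7]1[c:4](-c2ccc(-c3ccoc3)cc2)[n:3][n:8][n:6]1`. As drawn, from left to right, this step is an azide-tetrazole ring closure. The new bond is N7-N6. The product holds a five-membered ring of four nitrogens and one carbon.

The forecaster reasoned that N7 would attack N6 through its lone pair. It thought that the barrier would come from a forming bond between two nitrogens and from the bending of the azide. It expected the methyl group and the furan-bearing aryl group to nudge that barrier down slightly. It reasoned that a high-energy azide would become a stable heterocycle, so the step should release energy.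

Barriers are counted from the reactant at its lowest located minimum; unless something else is named they are given in electronic energy, in the gas phase, at ωB97M-V/def2-TZVP//B3LYP-D3(BJ)/def2-SVP. Starting from the bare electronic energy, the calculation gives a barrier in electronic energy above the reactant at its lowest located minimum at ωB97M-V/def2-TZVP//B3LYP-D3(BJ)/def2-SVP in the gas phase that comes to 13.8 kcal/mol. Concerning the height of the climb, the blind forecast of 20.0 kcal/mol for the barrier in electronic energy above the reactant at its lowest located minimum at ωB97M-V/def2-TZVP//B3LYP-D3(BJ)/def2-SVP in the gas phase came out 6.2 kcal/mol too high.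

Zero-point energy brings a barrier in electronic energy with zero-point energy above the reactant at its lowest located minimum at ωB97M-V/def2-TZVP//B3LYP-D3(BJ)/def2-SVP in the gas phase that comes to 13.4 kcal/mol. Enthalpy comes next, with a barrier in enthalpy above the reactant at its lowest located minimum at ωB97M-V/def2-TZVP//B3LYP-D3(BJ)/def2-SVP in the gas phase that comes to 12.9 kcal/mol. The free-energy count stands at a barrier in free energy (harmonic, 1 atm) above the reactant at its lowest located minimum at ωB97M-V/def2-TZVP//B3LYP-D3(BJ)/def2-SVP in the gas phase that comes to 14.2 kcal/mol. Going from electronic energy to free energy (harmonic, 1 atm) at B3LYP-D3(BJ)/def2-SVP in the gas phase moves the barrier, counted from the reactant at its lowest located minimum, by 0.4 kcal/mol, which counts as about the same.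

The treatment of low modes after Grimme gives each vibration an entropy between that of a harmonic oscillator and that of a free rotor, closer to the rotor the softer the vibration, while zero-point energy and enthalpy stay harmonic. That treatment yields a barrier in free energy (low modes after Grimme, 1 atm) above the reactant at its lowest located minimum at ωB97M-V/def2-TZVP//B3LYP-D3(BJ)/def2-SVP in the gas phase that comes to 14.0 kcal/mol. A change of standard state gives a barrier in free energy (harmonic, 1 M) above the reactant at its lowest located minimum at ωB97M-V/def2-TZVP//B3LYP-D3(BJ)/def2-SVP in the gas phase that comes to 14.2 kcal/mol. With low modes after Grimme, the same change yields a barrier in free energy (low modes after Grimme, 1 M) above the reactant at its lowest located minimum at ωB97M-V/def2-TZVP//B3LYP-D3(BJ)/def2-SVP in the gas phase that comes to 14.0 kcal/mol.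

The count may also begin elsewhere. The minimum at the reactant end of the path serves as a starting point of its own, with a barrier in electronic energy above the minimum at the reactant end of the path at ωB97M-V/def2-TZVP//B3LYP-D3(BJ)/def2-SVP in the gas phase that comes to 13.8 kcal/mol.

Where does the step lead? The path ends with a reaction energy of -23.5 kcal/mol in electronic energy between the minima at the two ends of the path at ωB97M-V/def2-TZVP//B3LYP-D3(BJ)/def2-SVP in the gas phase. A second count has a reaction energy of -23.4 kcal/mol in electronic energy between the separate, relaxed molecules of the two sides at ωB97M-V/def2-TZVP//B3LYP-D3(BJ)/def2-SVP in the gas phase. A third figure is a reaction energy of -18.2 kcal/mol in electronic energy between the minima at the two ends of the path at B3LYP-D3(BJ)/def2-SVP in the gas phase. The blind forecast of -20.0 kcal/mol for the reaction energy in electronic energy between the separate, relaxed molecules of the two sides at ωB97M-V/def2-TZVP//B3LYP-D3(BJ)/def2-SVP in the gas phase came out 3.4 kcal/mol too high.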